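The groups at the reacting atoms can be read straight off the drawing: `N#C[C:7]1=[CH:6]CC[CH:9]=[CH:8]1.O=[N+]([O-])[C:4]#[C:5]C(F)(F)F>>N#C[C:7]1=[CH:8][C@H:9]2CC[C@@H:6]1[C:4]([N+](=O)[O-])=[C:5]2C(F)(F)F`. As drawn, from left to right, this step is a Diels-Alder reaction with an alkyne as the dienophile.

The left side holds two molecules. One is a six-membered carbon ring, `N#C[C:7]1=[CH:6]CC[CH:9]=[CH:8]1`, with double bonds at C6-C7 and C8-C9 and a single bond, C7-C8, between them. A cyano group sits on C7, an inner carbon of the diene, and C8, the other inner carbon, carries a hydrogen. C6 and C9 are the ends of the diene. Each of them carries one hydrogen and a bond to a ring methylene group, and those two methylene groups are bonded to each other. The other molecule, `O=[N+]([O-])[C:4]#[C:5]C(F)(F)F`, is an alkyne with one group on each end: a nitro group, attached through its nitrogen, on C4 and a trifluoromethyl group on C5. Neither alkyne carbon carries a hydrogen.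

The right side holds one bicyclic molecule, `N#C[C:7]1=[CH:8][C@H:9]2CC[C@@H:6]1[C:4]([N+](=O)[O-])=[C:5]2C(F)(F)F`. Two bonds are new: C6-C4 and C9-C5. The nitro-bearing carbon is thus bonded to the diene end next to the cyano-bearing carbon, and the trifluoromethyl-bearing carbon to the diene end next to C8. C6-C7 drops to a single bond, and C8-C9 drops to a single bond. C7-C8 rises to a double bond. C4-C5, a triple bond on the left, is a double bond on the right. C6 and C9 are now bridgeheads, drawn with defined stereochemistry, and the two methylene groups form one of the bridges between them.

Both levels are run on one set of geometries, from B3LYP-D3(BJ)/def2-SVP; electronic energies in the gas phase are used throughout; a reaction energy is the difference between the separate, relaxed molecules of the two sides. At B3LYP/def2-SVP this step's reaction energy is -63.4 kcal/mol; at B3LYP-D3(BJ)/def2-SVP it is -74.0 kcal/mol: a shift of -10.6 kcal/mol. In this class, with 121 steps counted, the median shift is -8.6 kcal/mol and eight of ten fall between -10.8 kcal/mol and -6.9 kcal/mol; this step is among those counted and lies inside that span. For a further step in this class, take 8.6 kcal/mol off its reaction energy at B3LYP/def2-SVP to estimate the one at B3LYP-D3(BJ)/def2-SVP; the margin is 2.2 kcal/mol, as far as that span reaches from the median; the margin tells how well the one level can stand in for the other in this class, not how accurate either is. Worked on this step, -63.4 kcal/mol less 8.6 kcal/mol makes -72.0 kcal/mol; at B3LYP-D3(BJ)/def2-SVP the calculation gives -74.0 kcal/mol, 2.0 kcal/mol away, inside the margin.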